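`[H]/N=[C:1](\[C:6](N)=O)[N:3](C)[C:5](C)=O`

Let us put the bonds on the board. C6-C5 forms, while C1-C6 breaks and N3-C5 breaks. The starting molecule is `[H]/N=[C:1](\[C:6](N)=O)[N:3](C)[C:5](C)=O`. C1 carries an imine nitrogen, the amide carbon C6 and the nitrogen N3; N3 in turn carries a methyl group and the acetyl carbon C5. So C6 and C5 are both attached to the short chain from C1 to N3, one at each end of it, and they have to find each other while letting go of that chain. What is left of the chain is `C[N:3]=[C:1]=N`, where N3-C1 rises to a double bond. The two carbonyl carbons leave joined as `C[C:5](=O)[C:6](N)=O`.

At the saddle point the reacting atoms C1, N3, C5 and C6 form a ring of four atoms. We write the whole step as `[H]/N=[C:1](\[C:6](N)=O)[N:3](C)[C:5](C)=O>>C[N:3]=[C:1]=N.C[C:5](=O)[C:6](N)=O`.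

Now the questions for the board. How high is the barrier for this exchange within a ring of four? What does each of the other levels give for it on the same set of optimised structures? And what does the step cost from end to end?

We write the convention down once: what follows is electronic energy at B3LYP-D3(BJ)/def2-SVP in the gas phase wherever nothing else is named, with each barrier counted from the minimum at the reactant end of the path.

For the barrier we can take all four levels in a single line: with the saddle point and the minima on both sides kept as optimised at B3LYP-D3(BJ)/def2-SVP, the barrier in electronic energy above the minimum at the reactant end of the path in the gas phase comes to 76.2 kcal/mol at B3LYP-D3(BJ)/def2-SVP, 75.8 kcal/mol at B3LYP/def2-SVP, 78.8 kcal/mol at M06-2X/def2-TZVP and 79.4 kcal/mol at ωB97M-V/def2-TZVP.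

The reaction energies get their own corner of the board. On the geometry's own level we write a reaction energy in electronic energy between the minima at the two ends of the path at B3LYP-D3(BJ)/def2-SVP in the gas phase that comes to 21.9 kcal/mol. Next to it stands a reaction energy in electronic energy between the minima at the two ends of the path at B3LYP/def2-SVP//B3LYP-D3(BJ)/def2-SVP in the gas phase that comes to 19.7 kcal/mol. Then comes a reaction energy in electronic energy between the minima at the two ends of the path at M06-2X/def2-TZVP//B3LYP-D3(BJ)/def2-SVP in the gas phase that comes to 21.1 kcal/mol. The fourth entry is a reaction energy in electronic energy between the minima at the two ends of the path at ωB97M-V/def2-TZVP//B3LYP-D3(BJ)/def2-SVP in the gas phase that comes to 21.6 kcal/mol.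

Now the shifts of the barrier, in the same order of levels. Set against B3LYP-D3(BJ)/def2-SVP, B3LYP/def2-SVP//B3LYP-D3(BJ)/def2-SVP moves the barrier, counted from the minimum at the reactant end of the path, by 0.4 kcal/mol, which counts as about the same, both in electronic energy in the gas phase. Set against B3LYP-D3(BJ)/def2-SVP, M06-2X/def2-TZVP//B3LYP-D3(BJ)/def2-SVP raises the barrier, counted from the minimum at the reactant end of the path, by 2.6 kcal/mol, both in electronic energy in the gas phase. Set against B3LYP-D3(BJ)/def2-SVP, ωB97M-V/def2-TZVP//B3LYP-D3(BJ)/def2-SVP raises the barrier, counted from the minimum at the reactant end of the path, by 3.2 kcal/mol, both in electronic energy in the gas phase.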